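`CCC(=O)[C:9]#[N+:7][S-:8].CC(C)(C)[C:1]#[CH:5]`

A propanoyl group is attached to C9 of `CCC(=O)[C:9]#[N+:7][S-:8]`: the carbonyl carbon is bonded directly to C9, and an ethyl group completes the ketone. C9 carries no hydrogen. A chain of three atoms starts at this carbon: C9 is triple-bonded to N7, which bears a formal positive charge, and N7 is bonded to S8, which bears a formal negative charge and ends the chain. The second molecule, `CC(C)(C)[C:1]#[CH:5]`, is a terminal alkyne. A tert-butyl group, a quaternary carbon with three methyl groups, is attached to C1, and C5 carries one hydrogen. C1 and C5 are joined by a triple bond, and each of these two atoms has one substituent.

The reaction as drawn, `CCC(=O)[C:9]#[N+:7][S-:8].CC(C)(C)[C:1]#[CH:5]>>CCC(=O)[c:9]1[n:7][s:8][cH:5][c:1]1C(C)(C)C`, joins the two ends of the chain to the two carbons of the alkyne. Two bonds form. C9-C1 forms between the carbon with the propanoyl group and the carbon with the tert-butyl group, and S8-C5 forms between the sulfur and the terminal carbon. C9-N7 and C1-C5, triple bonds as drawn in the reactants, are bonds of the ring in the product.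

The product, `CCC(=O)[c:9]1[n:7][s:8][cH:5][c:1]1C(C)(C)C`, is an isothiazole, a five-membered ring of three carbons, one nitrogen and one sulfur, drawn with no formal charges. The ring runs from C9 through N7, S8, C5 and C1 back to C9. The propanoyl group stays on C9, which now has N7 and C1 as ring neighbours. The tert-butyl group stays on C1, between C9 and C5. The hydrogen stays on C5, which is bonded to S8. The two substituents therefore end up on adjacent ring carbons.

As drawn, this reaction is a 1,3-dipolar cycloaddition of a nitrile sulfide to an alkyne; a card of that class is counted over 59 such reactions that we have computed ourselves, each with a path that joins its two ends; all of them are computed here along the path that bonds the substituted carbon of the alkyne to the carbon end of the dipole, and vary in the group on the nitrile sulfide's carbon and in the group on the triple bond. A barrier counts from the separated molecules; all energies are electronic, at ωB97M-V/def2-TZVP//B3LYP-D3(BJ)/def2-SVP in the gas phase. On the card the middle eight tenths of the barriers run from 5.0 kcal/mol to 13.3 kcal/mol, around a median of 6.8 kcal/mol. Tried on its own members, each left out in turn, the median of the others misses the calculated barrier by 3.2 kcal/mol on the mean; 37% of these estimates lie within two kcal/mol. For this reaction the estimate, the median of the other members, is 6.8 kcal/mol. The calculation gives a barrier of 13.6 kcal/mol. This barrier lies over the upper end of the span in which eight of ten of the card's barriers lie. The estimate came out 6.8 kcal/mol too low, a miss larger than the card's mean error of 3.2 kcal/mol. At the saddle point, for C9-C1 the card's middle eight tenths run from 2.31 Å to 2.45 Å, the card's estimate is 2.40 Å, the calculated length 2.44 Å; for S8-C5 the card's middle eight tenths run from 2.55 Å to 2.75 Å, the card's estimate is 2.65 Å, the calculated length 2.66 Å. By how far its bonds have changed, this is an early transition state.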